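`O=[C:7]=[C:1](F)F.Cl[C:6]#[CH:4]`

Take C1-C6 and C7-C4: those are the two bonds to look for as you read this reaction, `O=[C:7]=[C:1](F)F.Cl[C:6]#[CH:4]>>O=[C:7]1[C:1](F)(F)[C:6](Cl)=[CH:4]1`. As drawn, from left to right, this step is a [2+2] cycloaddition of a ketene with an alkyne to a cyclobutenone. What do you have on the left? `O=[C:7]=[C:1](F)F` is the ketene: C7 bears the oxygen and is double-bonded to C1, and C1 bears two fluorines. `[CH:4]#[C:6]Cl` is the alkyne: C6 and C4 share the triple bond, with chlorine on C6 and hydrogen on C4. And on the right? `O=[C:7]1[CH:4]=[C:6](Cl)[C:1]1(F)F` is the cyclobutenone, with a four-membered ring of C7, C1, C6 and C4. Which bonds are new? C1-C6 forms, joining the carbon with the two fluorines to the carbon with the chlorine, and C7-C4 forms, joining the carbonyl carbon to the carbon with the hydrogen. Which are gone? No bond is gone outright as drawn: C1-C7 drops to a single bond, and C4-C6 drops to a double bond. Electronic energies in the gas phase are used throughout; reaction energies are differences between the separate, relaxed molecules of the two sides; both levels are run on one set of geometries, from B3LYP-D3(BJ)/def2-SVP. The reaction energy of this step is -74.3 kcal/mol at M06-2X/def2-TZVP, -78.0 kcal/mol at ωB97M-V/def2-TZVP: the reaction energy shifts by -3.7 kcal/mol. Within the class, over 76 counted steps, the median shift is -3.7 kcal/mol, with eight of ten between -4.7 kcal/mol and -2.7 kcal/mol; this step, one of those counted, lies inside that span. Given a further step of the class, the estimate of the reaction energy at ωB97M-V/def2-TZVP is the value at M06-2X/def2-TZVP less 3.7 kcal/mol, give or take 1.0 kcal/mol, that span's farthest reach from its median; what the margin covers is the shift's spread among the counted steps, not the error of either level. Worked on this step, -74.3 kcal/mol less 3.7 kcal/mol makes -78.0 kcal/mol: the value at ωB97M-V/def2-TZVP, to the tenth.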